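In `CC/[N:7]=[C:3](\C)[N:2](CC#N)[C:4](C)=O>>CC[N:7](/[C:3](C)=[N:2]/CC#N)[C:4](C)=O`, the bond to be made is C4-N7 and the bond to be broken is C4-N2. As drawn, from left to right, this step is a 1,3-shift of an acyl group between the two nitrogens of an amidine. The reactant is a neutral amidine whose carbon C3 bears a methyl group, a double bond to N7 and a single bond to N2. N7 has one substituent beyond C3, an ethyl group. N2 is bonded to three carbons: C3, the methylene carbon of a cyanomethyl group, and C4. C4 is the carbonyl carbon of an acetyl group, bonded to its oxygen, to a methyl group and to N2. The atoms C4 and N7 are joined through N2 and C3, with two atoms between them. The product, also neutral, has C4-N7 as its new bond, and N7 now bears the ethyl group, the acetyl group and C3. C4-N2 is lost, N2-C3 rises to a double bond and C3-N7 drops to a single bond, and N2 now bears C3 and the cyanomethyl group. One level throughout, B3LYP-D3(BJ)/def2-SVP, gas phase, geometries and harmonic frequencies included; in this class one molecule passes through the saddle point; each barrier is taken from the reactant at its lowest located minimum. To the electronic barrier is added the change in zero-point energy, the energy that a molecule's vibrations keep even at absolute zero. In electronic energy the barrier is 30.2 kcal/mol, with zero-point energy 28.6 kcal/mol: this step's correction comes to -1.6 kcal/mol. In the 78 steps counted for this class the median correction is -1.8 kcal/mol, four in five from -2.1 kcal/mol to -1.4 kcal/mol; this step's correction lies inside that range. With only the electronic barrier of a further step in hand: take off 1.8 kcal/mol, keep 0.4 kcal/mol as margin; at least four of five counted steps lay inside. What the median correction gives here, 28.4 kcal/mol, misses the computed 28.6 kcal/mol by 0.2 kcal/mol: inside the margin.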